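The groups at the reacting atoms can be read straight off `C[C@@:3]12C[C@H](C=O)[C@@H:4]([N:8]=[N:9]1)[N:1]=[N:7]2>>C[C:3]1=[N:9][N:8]=[CH:4][C@@H](C=O)C1.[N:1]#[N:7]`. C3 carries a methyl group and a ring methylene, and its other two bonds go to N7 and N9. C4 carries one hydrogen, and it is bonded to N1 and N8; its fourth bond goes to a ring carbon bearing an aldehyde group. That ring carbon is bonded to the methylene, giving a link of two carbons between C3 and C4, with the aldehyde group on the carbon next to C4. Two further links join C3 and C4, each made of two nitrogens: N7 double-bonded to N1, and N9 double-bonded to N8. The reactant is one molecule, and in this step two bonds break: C3-N7 breaks and N1-C4 breaks. That cuts N7 and N1 out as dinitrogen, and N7-N1 rises to a triple bond. On the remaining atoms, C3-N9 rises to a double bond, C4-N8 rises to a double bond, and N8-N9 drops to a single bond. The organic product is a single six-membered ring of four carbons and two nitrogens.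

The numbers of 37 reactions of our own computing, each, as drawn, a retro-Diels-Alder loss of dinitrogen from the bridged adduct of an azine and an alkene or allene, stand together on a card (a summary in numbers, counted over reactions of one class) of this reaction's class; all of them start from the adduct of 3-methyl-1,2,4,5-tetrazine, pyridazine or a 1,2,4-triazine, and ethene, a monosubstituted alkene, an (E)-1,2-disubstituted alkene, a 1,1-disubstituted alkene or a cyclopropene; they have 9 to 12 non-hydrogen atoms in all. At ωB97M-V/def2-TZVP//B3LYP-D3(BJ)/def2-SVP in the gas phase, all energies are electronic; a barrier counts from the minimum at the reactant end of the path. From 8.8 kcal/mol to 11.4 kcal/mol run the middle eight tenths of the card's barriers; the median of all is 10.0 kcal/mol. Tried on its own members, each left out in turn, the median of the others misses the calculated barrier by 0.8 kcal/mol on the mean; 92% of these estimates lie within two kcal/mol. Made without this reaction, the estimate is 10.0 kcal/mol. Computed, this reaction's barrier comes to 12.5 kcal/mol. This barrier lies over the upper end of the span in which eight of ten of the card's barriers lie. The estimate came out 2.5 kcal/mol too low, a miss larger than the card's mean error of 0.8 kcal/mol. The two breaking bonds go by length on the card: the shorter of each reaction with the shorter ones, the longer with the longer; at the saddle point, for the shorter breaking bond (N1-C4 here) the card's middle eight tenths run from 1.79 Å to 1.82 Å, the card's estimate is 1.81 Å, the calculated length 1.80 Å; for the longer breaking bond (C3-N7 here) the card's middle eight tenths run from 1.81 Å to 1.84 Å, the card's estimate is 1.83 Å, the calculated length 1.81 Å.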